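What do I read off this step from its structures, before any number comes in?

Start with the groups around the reacting atoms in the drawing: `CO[C:6]1=[C:3]([Si](C)(C)C)[CH2:4][S:8](=O)(=O)[CH2:9]1>>CO[C:6]([C:3]([Si](C)(C)C)=[CH2:4])=[CH2:9].O=[S:8]=O`. As drawn, from left to right, this step is a cheletropic loss of sulfur dioxide from a 3-sulfolene to a diene.

The reactant is a five-membered ring of one sulfur and four carbons. S8 carries two doubly bonded oxygens, and its ring neighbours are the methylene carbons C4 and C9. Next to C4 stands C3, which bears the trimethylsilyl group. Next to C9 stands C6, which bears the methoxy group. C3 and C6 share the ring's double bond.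

The product side holds two separate molecules. One is sulfur dioxide, made up of S8 and its two oxygens. The other is the diene, an open chain running C4, C3, C6, C9, with C4 and C9 as its methylene ends and the trimethylsilyl and methoxy groups on C3 and C6 between them.

Two bonds are gone: C4-S8 breaks and C9-S8 breaks. Every bond of the diene's chain joins atoms that were already joined in the ring, and the new feature is the bond type. C4-C3 rises to a double bond, C6-C9 rises to a double bond, and C3-C6 drops to a single bond.

A reaction energy is the difference between the separate, relaxed molecules of the two sides; the comparison is of electronic energies in the gas phase; the geometries come from B3LYP-D3(BJ)/def2-SVP and stay the same at both levels. This step's reaction energy reads 1.8 kcal/mol at B3LYP/def2-SVP and 8.3 kcal/mol at B3LYP-D3(BJ)/def2-SVP: the reaction energy shifts by +6.5 kcal/mol. Among the 493 steps counted for this class, the shift has its median at +7.6 kcal/mol; +6.3 kcal/mol to +10.1 kcal/mol holds eight of ten; this step is among those counted and lies inside that span. For a further step in this class, the reaction energy at B3LYP-D3(BJ)/def2-SVP is estimated as the one at B3LYP/def2-SVP plus 7.6 kcal/mol, allowing 2.5 kcal/mol (how far the span above reaches from its median); what the margin covers is the shift's spread among the counted steps, not the error of either level. Applied to this step, the rule turns 1.8 kcal/mol into 9.4 kcal/mol (plus 7.6 kcal/mol); at B3LYP-D3(BJ)/def2-SVP the calculation gives 8.3 kcal/mol, 1.1 kcal/mol away, inside the margin. A basis as small as def2-SVP describes oxidised sulfur poorly. With the geometries unchanged, a better level, ωB97M-V/def2-TZVP, gives this step a reaction energy of +17.2 kcal/mol.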